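I start with the frontier orbitals of the two molecules. Partner A is `CC(=O)[C:1](=[S+:2][O-:4])C(C)=O`, which bears C1, S2 and O4, and partner B is `[CH:6]#[C:5]C(C)=O`, which bears C5 and C6. Partner A has the HOMO of partner A at -7.4 eV at B3LYP-D3(BJ)/def2-SVP and the LUMO of partner A at -3.5 eV at B3LYP-D3(BJ)/def2-SVP. Partner B has the HOMO of partner B at -7.4 eV at B3LYP-D3(BJ)/def2-SVP and the LUMO of partner B at -1.8 eV at B3LYP-D3(BJ)/def2-SVP. Electrons can cross in two directions, so I compare both gaps. The gap from the HOMO of partner B to the LUMO of partner A at B3LYP-D3(BJ)/def2-SVP, 3.9 eV, is smaller than the gap from the HOMO of partner A to the LUMO of partner B at B3LYP-D3(BJ)/def2-SVP, 5.6 eV. I keep that in mind and ask later which partner gives up charge.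

Now the drawing. The step as drawn is `CC(=O)[C:1](C(C)=O)=[S+:2][O-:4].CC(=O)[C:5]#[CH:6]>>CC(=O)[C:1]1(C(C)=O)[S:2][O:4][C:5](C(C)=O)=[CH:6]1`. As drawn, from left to right, this step is a 1,3-dipolar cycloaddition of a sulfine (a thiocarbonyl oxide) to an alkyne. I read the atoms one by one. C1 carries two acetyl groups and a double bond to S2. S2 has the formal positive charge and carries O4, which has the formal negative charge. In the other molecule, C5 carries one acetyl group, C6 carries a hydrogen, and a triple bond joins them. Two bonds form: C1-C6 and O4-C5. That closes a ring of five atoms, made of C1, S2, O4, C5 and C6. C1-S2 drops to a single bond. C6-C5 drops to a double bond.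

Three questions stay open. Does the path pass through an intermediate? Which new bond has come further at the saddle point? What does the climb cost?

I take them in turn. The path runs in one stage. The saddle point carries a single imaginary frequency of 384i cm-1. The optimised structure there has lengths of 2.09 Å for C1-C6 and 2.31 Å for O4-C5 at the transition state. Of the stretching of the two forming bonds in the imaginary mode, C1-C6 makes up 69%. The finished ring has a C1-C6 distance of 1.50 Å at the product end of the path and an O4-C5 distance of 1.36 Å.

How far has each new bond come? The charges are IAO charges and the bond orders are of Wiberg's kind, in the IAO basis, at B3LYP-D3(BJ)/def2-SVP. The bond order of O4-C5 at the transition state, 0.23, is smaller than that of C1-C6, 0.39. C1-C6 has made 39% of its change in bond order at the transition state, and O4-C5 has made 21% of its change in bond order. Along the path O4-C5 lags behind C1-C6. On average the two forming bonds stand at 30% of their change in bond order at the transition state. The transition state is early. And the bonds of the old framework? The same structure has a C1-S2 bond order of 1.24 at the transition state, a C6-C5 bond order of 2.43 and an S2-O4 bond order of 1.23.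

Which partner gives electrons? Partner B has given up 0.04 e of charge at the transition state, and partner A has taken up 0.04 e of charge at the transition state.

Energies now: unless something else is named, an energy here is an electronic energy at ωB97M-V/def2-TZVP on geometries from B3LYP-D3(BJ)/def2-SVP in the gas phase and a barrier is counted from the complex of the two partners. What does it cost to bend each partner into shape? In the calculation, the electronic distortion energy of partner A at B3LYP-D3(BJ)/def2-SVP in the gas phase, 19.5 kcal/mol, is larger than that of partner B, 7.5 kcal/mol. Against that stands an electronic interaction energy of -16.0 kcal/mol between the two distorted partners at the transition state at B3LYP-D3(BJ)/def2-SVP in the gas phase.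

How high is the barrier? The calculation gives a barrier that comes to 22.8 kcal/mol in electronic energy above the complex of the two partners at ωB97M-V/def2-TZVP//B3LYP-D3(BJ)/def2-SVP in the gas phase. Where does the step end? The computed profile closes with a -53.6 kcal/mol reaction energy in electronic energy between the minima at the two ends of the path at ωB97M-V/def2-TZVP//B3LYP-D3(BJ)/def2-SVP in the gas phase.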